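Which groups sit on the reacting atoms in `C(C(F)(F)F)O[C@]([NH+:7]1CCCC1)(c1c(C(O)=O)c(c(C)nc1Cc1ccccc1)O)[O-:5].c1cc[c:6]([nH:2]c1)=[O:9]>>FC(F)(F)CO[C@@]([OH:5])(c1c(nc(c(O)c1C(=O)O)C)Cc1ccccc1)[N:7]1CCCC1.c1c[c:6]([OH:9])[n:2]cc1`? In the substrate, O5 and N7 are both bonded to one tetrahedral carbon. O5 bears a formal negative charge. N7 bears a formal positive charge, carries H7 and belongs to a saturated ring. The same carbon also holds a trifluoroethoxy group and the substituted pyridine ring. In the pyridone, N2 carries H2, and its neighbour C6 carries O9 as a carbonyl oxygen.

Which bonds change? Two bonds form, O5-H2 and H7-O9, and two break, N7-H7 and N2-H2. Between the pyridone and its product, O9-C6 drops to a single bond. The drawing shows a proton relay by way of 2-pyridone which converts a zwitterionic tetrahedral adduct into the neutral form.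

What would one expect from these structures alone? The forecaster reasoned that nothing would stabilise the separated charges. It reasoned that O5 would remain a strong base and that the proton on N2 would be fairly acidic. The forecaster expected O5 to pull H2 off N2, with N2-H2 clearly stretched at the saddle point. N7-H7 should be only moderately stretched there, since H7 would leave only once O9 had gained basicity. That basicity was expected to grow as the pyridone took on anionic character. Zero-point loss in the stretched bonds should reduce the barrier further. The forecaster judged the entropy change minor.

Where do the protons stand relative to the two nitrogens? The reactant has N7-H7 of length 1.04 Å at the reactant end of the path and an N2-H2 distance of 1.05 Å at the start of the path. N7-H7 at the transition state, 1.10 Å, is shorter than N2-H2, 1.35 Å. The blind forecast of 1.12 Å for N7-H7 at the saddle point proved 0.02 Å too long. On the pyridone's side, the forecast of 1.30 Å for N2-H2 came out 0.05 Å too short.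

And relative to the two oxygens? The product has O5-H2 measuring 0.99 Å at the path's end and an H7-O9 distance of 1.00 Å at the product end of the path. O5-H2 in the transition state, 1.15 Å, is shorter than H7-O9, 1.50 Å.

What do the bond orders add? GFN2-xTB gave the Wiberg bond orders. The forming bonds show O5-H2 with a bond order of 0.50 at the transition state and H7-O9 with a bond order of 0.19. The breaking bonds show N7-H7 with a bond order of 0.70 and N2-H2 with a bond order of 0.37. The carbonyl bond of the pyridone shows O9-C6 with a bond order of 1.38.

What is the barrier? Counting starts at the minimum on the reactant side, in gas-phase free energy (low modes treated after Grimme, at 298 K and 1 atm), except where stated; at the reactant end the molecules form one complex. Both geometries and energies are those of a neural network potential, OrbMol v2. The calculation shows a 2.3 kcal/mol barrier. The blind forecast of 2.5 kcal/mol for the barrier was 0.2 kcal/mol too high. The barrier rests on one initial conformer.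

Where does the step finish? The two sides are separated by a -0.6 kcal/mol reaction energy, between the minima at either end, with the products together as one complex. The potential imitates ωB97M-V/def2-TZVPD. To match DFT on similar steps, the energy of the saddle point was lowered by three tenths of a kcal/mol.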